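Here is the compound we discussed: `[CH2:4]1[CH:1]([CH2:9][CH2:7][N:3]([C:5](=[O:2])Nc2ccc(c(c2)C(F)(F)F)Cl)[CH2:8]1)[CH2:6]C(c1ccc(F)cc1)c1ccc(cc1)F`. Begin at the far aryl ring, the one carrying a chlorine and a trifluoromethyl group, and follow its urea nitrogen to the carbonyl carbon C5, which holds O2. C5 is bonded to N3, and N3 is the ring nitrogen of a piperidine. Go round that ring from N3 through C7 and C9 to C1, then back through C4 and C8. C1 stands across the ring from N3 and carries C6, and C6 leads on to a carbon bearing a pair of fluorophenyl rings. The moving part is the ring itself, C8-C4-C1-C9-C7-N3. No bond forms or breaks: this is a piperidine ring moving out of its chair. The urea on N3 and the arm on C1 ride along at opposite ends of it. Behind energies and coordinates stands a neural network potential, OrbMol v2.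

The forecaster began at N3: with the urea carbonyl C5 attached, that nitrogen had its lone pair delocalised and sat nearly flat, which made the ring slightly flatter there than a plain cyclohexane and softened the torsions about N3-C7 and N3-C8. Both the barrier and the end form were therefore expected to come in a little below those of the parent carbocycle. The forecaster also reasoned that the flat urea pressed on the equatorial hydrogens on C7 and C8, and that leaving the chair could ease this and help the boat-like form. The arm on C1 was judged able to stay pseudo-equatorial in the boat-like form, far from the urea, with only a small penalty from gauche contacts around C1 and little power to steer the motion. The aryl urea was treated as a spectator that stayed conjugated and could rotate slightly to keep level with N3. Contact between the aryl rings was allowed for only if the end form folded, and the ring change alone was thought to give little of it. At the top of the barrier, the forecaster pictured a half-chair-like eclipsed structure on the carbon side, around C1, C4 and C9.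

The ring starts as a chair and ends as a boat-like form. In the chair, C6 on C1 is equatorial. Gas-phase electronic energy is meant, counted from the starting minimum, if nothing else is said. Leaving the chair, the ring crosses a barrier of 5.6 kcal/mol in electronic energy. The barrier comes from one initial conformer. The guess for the barrier in electronic energy, 10.0 kcal/mol, ended up 4.4 kcal/mol too high. The thermal treatment gives a barrier of 5.8 kcal/mol in free energy at 298 K, low modes treated after Grimme. Counted from the start, the final form is 2.3 kcal/mol higher in electronic energy. In free energy at 298 K, end minus start is 2.5 kcal/mol. On end minus start in electronic energy the forecaster said 4.8 kcal/mol, which is 2.5 kcal/mol too high. The boat-like form sits behind a return barrier of 3.3 kcal/mol in electronic energy. The potential imitates ωB97M-V in def2-TZVPD. The total pucker of the ring moves from 0.56 Å through 0.62 Å at the top of the barrier to 0.74 Å. At the top of the barrier the departure from flat about C5-N3 comes to about 5°. This is the first leg of a ring inversion; the way on to the other chair was not computed.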